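`C[C:7](C)=[N+:4](C1OCCO1)[BH3-:3]`

The bonds to name are H3-C7 and B3-H3, in `C[C:7](C)=[N+:4](C1OCCO1)[BH3-:3]>>C[CH:7](C)[N:4](C1OCCO1)[BH2:3]`. H3-C7 forms and B3-H3 breaks, so H3 leaves B3 and arrives on C7. Both B3 and C7 are bonded to N4, and H3 therefore moves between two neighbours of one nitrogen. C7-N4 drops to a single bond. B3-N4 stands in both drawings.

On the left, N4 carries a formal positive charge and B3 a formal negative charge; on the right, both are drawn neutral. B3 holds H3 and two further hydrogens on the left and keeps those two on the right. C7 has its two methyl groups on both sides. The five-membered ring with its two oxygens is drawn alike in both structures.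

The step drawn here, read from left to right, is a hydride shift from boron to carbon in the Lewis adduct of a borane and an imine. The step starts from the Lewis adduct of the borane and the imine, and the B-N bond stays; this calculation treats that adduct alone, in the gas phase.

How high is the saddle point between these two structures? For what comes next, unless something else is named, an energy here is an electronic energy at ωB97M-V/def2-TZVP on geometries from B3LYP-D3(BJ)/def2-SVP in the gas phase, and a barrier is counted from the reactant at its lowest located minimum. The calculation gives this step a barrier in electronic energy above the reactant at its lowest located minimum at ωB97M-V/def2-TZVP//B3LYP-D3(BJ)/def2-SVP in the gas phase that comes to 20.8 kcal/mol.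

From where else can the count start? The path from the saddle point runs down to a minimum at its reactant end, and that minimum is a starting point of its own. The same saddle point then has a barrier in electronic energy above the minimum at the reactant end of the path at ωB97M-V/def2-TZVP//B3LYP-D3(BJ)/def2-SVP in the gas phase that comes to 19.7 kcal/mol.

What becomes of the number when the geometries stay and the level changes? On the geometries optimised at B3LYP-D3(BJ)/def2-SVP, the saddle point's and those of the minima on both sides, the barrier in electronic energy above the reactant at its lowest located minimum in the gas phase comes to 22.5 kcal/mol at B3LYP-D3(BJ)/def2-SVP, 22.4 kcal/mol at B3LYP-D3(BJ)/6-31G(d), 20.9 kcal/mol at M06-2X/6-311+G(d,p), 20.7 kcal/mol at PBE0-D3(BJ)/def2-SVP and 20.8 kcal/mol at ωB97M-V/def2-TZVP. Each of these can be set against the level of the geometries themselves. First, in electronic energy in the gas phase, the change from B3LYP-D3(BJ)/def2-SVP to B3LYP-D3(BJ)/6-31G(d)//B3LYP-D3(BJ)/def2-SVP moves the barrier, counted from the reactant at its lowest located minimum, by 0.1 kcal/mol, which counts as about the same. Then, in electronic energy in the gas phase, the change from B3LYP-D3(BJ)/def2-SVP to M06-2X/6-311+G(d,p)//B3LYP-D3(BJ)/def2-SVP lowers the barrier, counted from the reactant at its lowest located minimum, by 1.6 kcal/mol. And in electronic energy in the gas phase, the change from B3LYP-D3(BJ)/def2-SVP to PBE0-D3(BJ)/def2-SVP//B3LYP-D3(BJ)/def2-SVP lowers the barrier, counted from the reactant at its lowest located minimum, by 1.8 kcal/mol.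

Where does the step lead, with the former H3 on C7 and the charges of the left-hand drawing gone? The path closes at `BN(C(C)C)C1OCCO1`. The step has a reaction energy of -27.1 kcal/mol in electronic energy between the minima at the two ends of the path at ωB97M-V/def2-TZVP//B3LYP-D3(BJ)/def2-SVP in the gas phase. The same step shows a reaction energy of -27.2 kcal/mol in electronic energy between the minima at the two ends of the path at B3LYP-D3(BJ)/def2-SVP in the gas phase.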